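Student: How high is the barrier for closing this diene to the four-membered ring, and how close to it does a forecast made from the structures alone come?

Tutor: Let us begin with what the forecaster could see. It had the reactant `C[C:9](=[CH:2]/O)/[C:5](N)=[CH:1]\C` and the product `C[C:9]1=[C:5](N)[CH:1](C)[CH:2]1O`, the list of bonds that change, and the method to be used. It saw no energy, no length and no bond order.

The drawn structures say this much to anyone. The reacting carbons make a chain of four atoms, C1, C5, C9 and C2. The new bond C2-C1 forms between the two chain ends, so a ring of four atoms closes. C5-C1 drops to a single bond, and C9-C2 drops to a single bond as well. C5-C9 rises to a double bond. C2 bears the hydroxy group, C5 the amino group, and C1 and C9 bear a methyl group each.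

Now the forecast. The forecaster reasoned that the small ring of the product would be costly beside the open conjugated diene, so that the closure should run uphill. The forecaster inferred that the transition state should therefore lie close to the product. The forecaster argued that the hydroxy and amino groups would stabilise the open diene through conjugation, and that giving this up should add to the cost, though it was mistaken to count the amino group in that loss, since that group is still conjugated with a double bond, C5-C9, in the product. It thought that the methyl and hydroxy groups on the chain ends would have to twist past the framework as the ends approach. The forecaster held that a reactant already twisted might offset some of the lost conjugation, so that the barrier should lie only somewhat above that of an unsubstituted diene. For the new bond, the forecaster pictured a ring still incomplete, with chain ends that would remain well apart.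

Then the calculation. At the saddle point it gives C2-C1 measuring 2.27 Å at the transition state. A word on terms: by bond order is meant the Wiberg bond order in the IAO basis, by charge the IAO charge, at B3LYP-D3(BJ)/def2-SVP on the data set's geometries. The calculation gives a bond order of 0.49 for C2-C1 at the transition state, and C2-C1 has made 50% of its change in bond order. Around the rest of the ring it finds a bond order of 1.26 for C5-C1, a bond order of 1.42 for C5-C9 and a bond order of 1.29 for C9-C2. The two chain ends carry a charge of -0.22 e on C1 and a charge of 0.11 e on C2.

For the energies a convention is needed: barriers are counted from the reactant as the data set optimised it on its own; unless something else is named they are given in electronic energy, in the gas phase, at B3LYP-D3/TZVP. The energies are the RGD1 data set's own, at B3LYP-D3/TZVP; the set assigned the saddle point to this reaction with a trained classifier and reports no path followed from it at a DFT level; bond orders and charges are ours, at B3LYP-D3(BJ)/def2-SVP on the data set's geometries. The calculation gives a barrier of 46.2 kcal/mol in electronic energy at B3LYP-D3/TZVP in the gas phase (above the reactant as the data set optimised it on its own). Between the two sides it gives a reaction energy of 5.0 kcal/mol in electronic energy at B3LYP-D3/TZVP in the gas phase (between the molecules of the two sides, each as the data set optimised it on its own). For the way back it gives a reverse barrier of 41.2 kcal/mol in electronic energy at B3LYP-D3/TZVP in the gas phase (above the product as the data set optimised it on its own).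

Now guess by guess. On the length of the new bond: the blind forecast of 2.15 Å for C2-C1 at the transition state came out 0.12 Å too short, which counts as a hit. On the position of the saddle point: the blind forecast that the transition state would be late does not hold: the transition state is central. On the height of the barrier: the blind forecast of 40.0 kcal/mol for the barrier in electronic energy at B3LYP-D3/TZVP in the gas phase (above the reactant as the data set optimised it on its own) came out 6.2 kcal/mol too low.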